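Seeing `COCc1ccc(/[N:8]=[C:1](\C)[N:9]=[N+:3]=[N-:7])cc1>>COCc1ccc(-[n:8]2[c:1](C)[n:9][n:3][n:7]2)cc1`, the forecaster thought that N8 would use its lone pair to attack the terminal azide nitrogen N7. The step drawn here, read from left to right, is an azide-tetrazole ring closure. In the drawn reactant, N8 carries the aryl ring and is double-bonded to C1, and C1 carries the methyl group and the azide chain N9, N3, N7. The product on the right has a five-membered ring. One bond is drawn as new, N8-N7, and none is drawn as breaking. The bonds C1-N9, N8-C1, N9-N3 and N3-N7 stay in place and change in order.

The forecaster reasoned that the main cost would lie in bending the azide group, with the angle at N3 closing considerably. It reasoned that the azide would also have to give up some of its electronic delocalization. The forecaster expected the delocalization developing in the ring to repay part of these costs by the transition state. It judged the para side chain on the aryl ring and the methyl group on C1 to be weak donors. The forecaster expected only a small lowering from them, since neither would sit directly on the forming bond. It reasoned that the closure should be easy because the reacting ends would be held close to each other. The forecaster inferred its value for the barrier from these considerations. The forecaster expected the forming bond at the transition state to lie about midway between the non-bonded separation in the reactant and the final ring bond. The forecaster assumed that the change in geometry would be shared between bending and bond formation, and it judged the transition state to be central.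

The calculation can now be taken item by item. What follows is electronic energy at ωB97M-V/def2-TZVP on geometries from B3LYP-D3(BJ)/def2-SVP in the gas phase wherever nothing else is named, with each barrier counted from the minimum at the reactant end of the path. The closure of this ring faces a barrier of 14.8 kcal/mol in electronic energy above the minimum at the reactant end of the path at ωB97M-V/def2-TZVP//B3LYP-D3(BJ)/def2-SVP in the gas phase. The blind forecast of 16.0 kcal/mol for the barrier in electronic energy above the minimum at the reactant end of the path at ωB97M-V/def2-TZVP//B3LYP-D3(BJ)/def2-SVP in the gas phase was 1.2 kcal/mol too high, which counts as a hit. For the step as a whole, the calculation returns a reaction energy in electronic energy between the minima at the two ends of the path at ωB97M-V/def2-TZVP//B3LYP-D3(BJ)/def2-SVP in the gas phase that comes to -18.4 kcal/mol.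

The geometry of the forming bond comes next, and the optimised structure has an N8-N7 distance of 2.17 Å at the transition state. The forecast of 2.05 Å for N8-N7 was 0.12 Å too short, which counts as a hit. At the far end of the path, the ring contains an N8-N7 distance of 1.36 Å at the product end of the path.

The electronic description needs its own convention: the charges are IAO charges and the bond orders are of Wiberg's kind, in the IAO basis, at B3LYP-D3(BJ)/def2-SVP. At one end of the forming bond, the path moves from -0.32 e on N8 at the reactant end of the path to -0.24 e on N8 at the transition state. The corresponding pair for the other end is -0.12 e on N7 at the reactant end of the path and -0.07 e on N7 at the transition state. The new bond shows a bond order of 0.33 for N8-N7, and the azide chain retains a bond order of 2.21 for N3-N7. Two other bonds of the ring show a bond order of 1.14 for C1-N9 and a bond order of 1.68 for N8-C1. Along the path the bonds change in one stage. N8-N7 has made 24% of its change in bond order at the transition state. On the position of the transition state along the path, the blind forecast that the transition state would be central does not hold: this is an early transition state.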